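The forecaster could see the two drawn molecules, the bonds that change, the level and the medium; no energy, no length and no bond order was available to it. The drawn structures already tell a good deal. Partner A is `CC(=O)[C:8]#[N+:1][O-:3]`, which bears N1, O3 and C8, and partner B is `C/[CH:2]=[CH:4]\OC`, which bears C2 and C4. In partner A the three labelled atoms stand in a row, and C8 carries an acetyl group at its other side. In partner B the double bond joins C4, which bears a methoxy group, to C2, which bears a methyl group, and the two groups stand on the same side of that double bond. The whole change is `CC(=O)[C:8]#[N+:1][O-:3].CO/[CH:4]=[CH:2]\C>>CO[C@H:4]1[C:8](C(C)=O)=[N:1][O:3][C@H:2]1C`. C8-C4 forms and O3-C2 forms, so a ring closes, and in the product `CO[C@H:4]1[C:8](C(C)=O)=[N:1][O:3][C@H:2]1C` that ring has five members. As drawn, C8-N1 drops to a double bond and C4-C2 drops to a single bond.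

From these structures the forecaster reasoned toward a barrier. It thought that the acetyl group on C8 should push the empty orbital of the three-atom partner down in energy. It reasoned likewise that the lone pair of the methoxy oxygen should push the filled orbital of the alkene up. The orbital gap was therefore expected to be small and the climb to be an easy one for a ring closure of this kind. The forecaster argued that two substituents on the same side of the double bond should add some cost, and that some conjugation should be given up on the way. For the position of the saddle point, the forecaster reasoned that two new single bonds would be bought with one pi bond of each partner. Heat would therefore be released in plenty, and the saddle point should lie toward the reactant side, with both new bonds still long. The forecaster pictured C8 as the electrophilic end, and it expected the carbon-carbon contact to be the shorter of the two. The oxygen-carbon contact to C2 was expected to be the longer one.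

The geometry of the saddle point comes before any energy. In the optimised structure the reacting atoms form a ring of five atoms, and it shows a C8-C4 distance of 2.22 Å at the transition state. The forecast of 2.22 Å for C8-C4 is exactly the calculated value and counts as a hit. The second contact of that ring appears as an O3-C2 distance of 2.47 Å. For this oxygen-carbon distance, the forecast of 2.42 Å for O3-C2 is 0.05 Å shorter than the calculated value and counts as a hit. The vibration that carries the system across the saddle point is a single imaginary frequency of 352i cm-1, and of the stretching of the two forming bonds in the imaginary mode, C8-C4 makes up 61%.

How much bonding is there at these distances? A convention is needed here: charges are IAO charges and bond orders are Wiberg bond orders in the IAO basis, at B3LYP-D3(BJ)/def2-SVP. Among the new contacts, the bond order of C8-C4 at the transition state, 0.27, is larger than that of O3-C2, 0.17. The alkene bond is found as C4-C2 with a bond order of 1.57 at the transition state, and the bond of partner A next to the acetyl group as C8-N1 with a bond order of 1.99. Counted as progress, the two forming bonds have made 24% of their change in bond order on average. On where the saddle point lies along the path, the blind forecast that the transition state would be early holds: this is an early transition state. Electrons have also moved between the molecules, and partner A has taken up 0.15 e of charge at the transition state. The frontier orbitals of the separate molecules belong to the same question: the gap from the HOMO of partner B to the LUMO of partner A at B3LYP-D3(BJ)/def2-SVP, 3.6 eV, is smaller than the gap from the HOMO of partner A to the LUMO of partner B at B3LYP-D3(BJ)/def2-SVP, 8.5 eV.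

What remains is the height of the climb, and for that a further convention applies: the level is M06-2X/def2-TZVP//B3LYP-D3(BJ)/def2-SVP in the gas phase and the energies are given in enthalpy, unless something else is named; a barrier is counted from the separated molecules. The product side is reached with a reaction energy in enthalpy between the separate, relaxed molecules of the two sides at M06-2X/def2-TZVP//B3LYP-D3(BJ)/def2-SVP in the gas phase that comes to -46.5 kcal/mol. The calculation yields a barrier in enthalpy above the separated molecules at M06-2X/def2-TZVP//B3LYP-D3(BJ)/def2-SVP in the gas phase that comes to 15.1 kcal/mol. The blind forecast of 11.5 kcal/mol for the barrier in enthalpy above the separated molecules at M06-2X/def2-TZVP//B3LYP-D3(BJ)/def2-SVP in the gas phase lies 3.6 kcal/mol under the calculated value.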